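`[H]/N=[C:5]1\C[CH:2]1[CH:3](C)[C:8](C)=O`

Student: How high is the barrier when the acetyl group shifts from C3 to C5 in `[H]/N=[C:5]1\C[CH:2]1[CH:3](C)[C:8](C)=O`, and what does the saddle point look like?

Tutor: Let me begin with what a forecaster thought on seeing only the structures. The forecaster pictured an acyl group shifting over a three-carbon framework, with the ring bond doing the job that an alkene would do elsewhere. It reasoned that a shift of this kind would have no easy geometry. The forecaster thought that the migrating carbon would have to hover over both termini while the ring bond stretched. It expected a high barrier because two bonds would be given up before the new one counted for much. The forecaster argued that the imine nitrogen next to C5 and the carbonyl oxygen on C8 would take up developing charge or spin, and that this would bring the barrier down. It also expected the opening of the three-membered ring and the new conjugation of acetyl and imine to favour the product. From a favourable reaction and a bond-breaking saddle point the forecaster concluded that the transition state would be central. It expected the ring bond to be stretched well beyond a normal bond without being severed, and it expected the new bond to be longer than that.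

Now the structures themselves. The labelled reaction is `[H]/N=[C:5]1\C[CH:2]1[CH:3](C)[C:8](C)=O>>[H]/N=[C:5](\C/[CH:2]=[CH:3]\C)[C:8](C)=O`. In the reactant C5, C2 and an unlabelled methylene carbon make up the three-membered ring, C5 carries the imine nitrogen, and C3 hangs on C2 and carries a methyl group and the acetyl carbon C8. Between reactant and product C8-C3 breaks, C5-C2 breaks and C8-C5 forms, while C2-C3 rises to a double bond. The four reacting atoms form a ring of four at the saddle point.

For the geometry there, the calculation gives lengths of 2.00 Å for C8-C3 and 1.58 Å for C5-C2 and 1.83 Å for C8-C5 at the transition state. To say how much bonding those distances hold we need a convention: charges are IAO charges and bond orders are Wiberg bond orders in the IAO basis, at B3LYP-D3(BJ)/def2-SVP on the data set's geometries. The calculation then gives a C8-C3 bond order of 0.45 at the transition state, a C5-C2 bond order of 0.75 and a C8-C5 bond order of 0.53. On the two breaking bonds: at the transition state, C5-C2 is less advanced than C8-C3. In shares of the whole change, C8-C3 has made 53% of its change in bond order at the transition state, and C5-C2 has made 24% of its change in bond order. For the forming bond, C8-C5 has made 56% of its change in bond order. So the forecaster's guess that both breaking bonds would be given up before the new one counted for much does not hold. Over all three, the three forming and breaking bonds have made 44% of their change in bond order on average. The bond that becomes the alkene shows a C2-C3 bond order of 1.09. The migrating carbon carries a charge of 0.30 e on C8, and its new partner a charge of 0.15 e on C5.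

Now your question about height. A word on bookkeeping: energies are given in electronic energy at B3LYP-D3/TZVP in the gas phase, unless something else is named, and a barrier is counted from the reactant as the data set optimised it on its own. The energies are the RGD1 data set's own, at B3LYP-D3/TZVP; the set assigned the saddle point to this reaction with a trained classifier and reports no path followed from it at a DFT level; bond orders and charges are ours, at B3LYP-D3(BJ)/def2-SVP on the data set's geometries. The data set lists this step in the opposite direction: the side told here as the reactant is the one that it lists as the product, and the barrier told here is counted from the data set's own energies of the saddle point and of that side. The calculation gives a 66.7 kcal/mol barrier in electronic energy at B3LYP-D3/TZVP in the gas phase (above the reactant as the data set optimised it on its own). Between the two sides it gives a -22.0 kcal/mol reaction energy in electronic energy at B3LYP-D3/TZVP in the gas phase (between the molecules of the two sides, each as the data set optimised it on its own). For the way back it gives a reverse barrier in electronic energy at B3LYP-D3/TZVP in the gas phase (above the product as the data set optimised it on its own) that comes to 88.7 kcal/mol.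

That leaves the verdicts, item by item. On the look of the saddle point: the blind forecast that the transition state would be central holds: this is a central transition state. On the ring bond: the blind forecast of 2.15 Å for C5-C2 at the transition state came out 0.57 Å too long. On the new bond: the forecast of 2.25 Å for C8-C5 came out 0.42 Å too long. On the height: the blind forecast of 38.0 kcal/mol for the barrier in electronic energy at B3LYP-D3/TZVP in the gas phase (above the reactant as the data set optimised it on its own) came out 28.7 kcal/mol too low.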